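Look at the two structures with me, and start where the forecaster started. The forecaster thought first of a cycloaddition in which a three-atom unit would add across a triple bond. You can read the bookkeeping off the drawing yourself: `COC(=O)[C:8]#[N+:7][N-:5]C.[CH:1]#[CH:9]>>COC(=O)[c:8]1[n:7][n:5](C)[cH:9][cH:1]1`. To fix the names, partner A is `C[N-:5][N+:7]#[C:8]C(=O)OC`, which bears N5, N7 and C8, and partner B is `[CH:1]#[CH:9]`, which bears C1 and C9. The atoms C8, N7 and N5 sit in a row, with a formal positive charge drawn on N7 and a formal negative charge on N5. C8 carries the ester group and N5 carries a methyl group. Two new bonds are needed: C8-C1 forms and N5-C9 forms. That closes a ring of five atoms in the product.

What did the forecaster make of the two ends? The forecaster reasoned that the ester group would pull electron density away from C8 and make that carbon the electrophilic end. It reasoned that the methyl group would leave N5 nucleophilic. The forecaster judged the alkyne to be an unpolarised partner, so it expected the alkyne to feed density into an empty orbital at the carbon end. The carbon-carbon contact was therefore expected to be the tighter of the two, and the nitrogen-carbon contact was expected to be the wider one.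

And the height of the climb? The forecaster argued that nothing would have to break and that two new sigma bonds would release a great deal of energy. It thought of the three-atom unit as a reactive species, so the climb out of the complex should be an easy one. The forecaster concluded that the saddle point would come early, with both partners expected to keep close to their free shapes.

Now to the calculation, geometry before energy. How many stages does it find? Here the path runs in one stage, and the reacting atoms at the saddle point form a ring of five atoms. Take the carbon end of that ring: the optimised structure shows a C8-C1 distance of 2.28 Å at the transition state. On this length, the forecast of 2.22 Å for C8-C1 is 0.06 Å shorter than the calculated value and counts as a hit. Move round to the nitrogen end, where you find an N5-C9 distance of 2.54 Å. The forecast of 2.48 Å for N5-C9 is 0.06 Å shorter than the calculated value and counts as a hit. For scale, the path ends with a C8-C1 distance of 1.42 Å at the product end of the path and an N5-C9 distance of 1.37 Å.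

How far have the new bonds come in electronic terms? You need a convention before you read such numbers: the charges are IAO charges and the bond orders are of Wiberg's kind, in the IAO basis, at B3LYP-D3(BJ)/def2-SVP. With that in hand, C8-C1 stands at 17% of its change in bond order at the transition state, and N5-C9 stands at 12% of its change in bond order. The alkyne itself keeps a C1-C9 bond order of 2.74. As for where the saddle point lies on the path, the blind forecast that the transition state would be early holds: the saddle point is early.

Does charge pass from one partner to the other at that point? The computed result is a net charge of 0.00 e on partner A at the transition state and a net charge of 0.00 e on partner B at the transition state.

That leaves the energies, and again you need to know how they are counted: barriers are counted from the complex of the two partners; unless something else is named they are given in electronic energy, in the gas phase, at ωB97M-V/def2-TZVP//B3LYP-D3(BJ)/def2-SVP. What lies at the far end of the path? The ring closure comes with a -114.5 kcal/mol reaction energy in electronic energy between the minima at the two ends of the path at ωB97M-V/def2-TZVP//B3LYP-D3(BJ)/def2-SVP in the gas phase. The choice of functional matters for the climb, and you can see it with two of them. One gives a 7.1 kcal/mol barrier in electronic energy above the complex of the two partners at B3LYP-D3(BJ)/def2-SVP in the gas phase. Another gives a 10.9 kcal/mol barrier in electronic energy above the complex of the two partners at ωB97X-D/def2-TZVP//B3LYP-D3(BJ)/def2-SVP in the gas phase. The reference method of this account yields a 10.0 kcal/mol barrier in electronic energy above the complex of the two partners at ωB97M-V/def2-TZVP//B3LYP-D3(BJ)/def2-SVP in the gas phase. Against that number, the blind forecast of 10.5 kcal/mol for the barrier in electronic energy above the complex of the two partners at ωB97M-V/def2-TZVP//B3LYP-D3(BJ)/def2-SVP in the gas phase lies 0.5 kcal/mol over the calculated value and counts as a hit.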